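What is the barrier of the step `C=[C:1]([O:6][CH2:4]C)[NH:2]N>>C[CH2:4][NH:2]N.C=[C:1]=[O:6]` in two kinds of calculation on one set of geometries, and what carries over from it to a next step of its class? In the reactant `C=[C:1]([O:6][CH2:4]C)[NH:2]N`, C1 bears three groups: a terminal methylene through a double bond, an ethoxy group through O6 and a hydrazinyl group through N2, and the methylene carbon of the ethyl group, C4, stands next to O6. The steps classed with this one are steps that start from one molecule, taken from two public data sets and computed anew; they share one pattern of bonds with it: a carbon-nitrogen bond forms, a carbon-nitrogen bond breaks, a carbon-oxygen bond breaks and a carbon-oxygen single bond becomes a double bond. The class takes in which changing bonds share an atom and leaves out all else in a structure; in size the members go up to 10 non-hydrogen atoms. N2 bears one hydrogen and a terminal amino group, and C4 bears a methyl group and two hydrogens. Two molecules come out of the step: ethylhydrazine, `C[CH2:4][NH:2]N`, and ketene, `C=[C:1]=[O:6]`. The bond C4-N2 forms and C4-O6 breaks. In the same step N2-C1 breaks, and C1-O6 rises to a double bond. At the saddle point the reacting atoms C1, N2, C4 and O6 form a ring of four atoms. In ethylhydrazine N2 now bears the ethyl group through C4, and in ketene C1 bears double bonds to both the methylene carbon and O6. Counted from the minimum at the reactant end of the path: electronic energies, gas phase, geometries from B3LYP-D3(BJ)/def2-SVP throughout. This step's barrier reads 74.2 kcal/mol at M06-2X/def2-TZVP and 70.7 kcal/mol at ωB97M-V/def2-TZVP, a move by -3.5 kcal/mol. The class's own record, 128 steps computed alike: a median move of -2.5 kcal/mol, eight of ten from -3.8 kcal/mol to -1.5 kcal/mol: this step lies inside that span. What carries over to a next step computed alike is the barrier at M06-2X/def2-TZVP plus the class's median, with an allowance of 1.3 kcal/mol, as an estimate of the barrier at ωB97M-V/def2-TZVP: in the class itself that held for eight of ten or more of the steps. If nothing is added, this step's barrier at M06-2X/def2-TZVP is 3.5 kcal/mol off the one at ωB97M-V/def2-TZVP; the sum with the median, 71.7 kcal/mol, is 1.0 kcal/mol off, within the allowance. This step is one of the 128 steps counted.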